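`CCO[C:3](=[CH2:2])[N-:5][N+:4]#[C:7]c1ccccc1`

On the drawing an ethoxy group sits on C3, a phenyl ring sits on C7, and C2 is a bare methylene end with two hydrogens: `CCO[C:3](=[CH2:2])[N-:5][N+:4]#[C:7]c1ccccc1>>CCO[C:3]1=[N:5][N:4]=[C:7](c2ccccc2)[CH2:2]1`. The step drawn here, read from left to right, is a 1,5-electrocyclisation of an N-vinyl nitrile imine.

The starting material `[CH2:2]=[C:3]([N-:5][N+:4]#[C:7]c1ccccc1)OCC` is built on an open chain of five atoms, running C2, C3, N5, N4, C7. C2 and C3 are joined by a double bond, and that pair is the vinyl part. C3 is also bonded to N5, the nitrogen with the formal negative charge. N5 is bonded to N4, the nitrogen with the formal positive charge, and N4 is tied to C7 by a triple bond. Neither nitrogen carries a hydrogen or any other group. The two ends of the chain are therefore C2 and C7: one a methylene carbon, the other a carbon with a phenyl ring and no hydrogen.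

Across the arrow, C7-C2 forms and joins the two ends of the chain. C3-C2 drops to a single bond, N5-C3 rises to a double bond, and C7-N4 drops to a double bond. N5-N4 is drawn as a single bond on both sides of the arrow. Nothing leaves and no hydrogen moves, and the ethoxy group and the phenyl ring stay whole.

The product `CCO[C:3]1=[N:5][N:4]=[C:7](c2ccccc2)[CH2:2]1` is a neutral five-membered ring of three carbons and two nitrogens, with both formal charges gone. Its new link puts the methylene carbon C2 between C3 and C7.

Counted from the reactant at its lowest located minimum: electronic energies, gas phase, geometries from B3LYP-D3(BJ)/def2-SVP throughout. From B3LYP-D3(BJ)/def2-SVP to B3LYP-D3(BJ)/def2-TZVP this step's barrier goes from 13.5 kcal/mol to 12.8 kcal/mol: by -0.7 kcal/mol. The 100 steps of its class computed alike show -1.2 kcal/mol in the median for that change, eight of ten between -1.5 kcal/mol and -0.8 kcal/mol: this step lies over the upper end of that span. Add the class's median to a barrier at B3LYP-D3(BJ)/def2-SVP: in eight of ten or more of these steps the sum lay within 0.4 kcal/mol of the barrier at B3LYP-D3(BJ)/def2-TZVP; on a next step of the class allow for as much. For this step the sum is 12.3 kcal/mol and the barrier at B3LYP-D3(BJ)/def2-TZVP 12.8 kcal/mol: 0.5 kcal/mol apart, outside the allowance; without the median added the miss is 0.7 kcal/mol; this step is itself among the 100 steps counted.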